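Notes to self on the aminal fragmentation `C=[CH:9][N:4](C)[C:7](C)(N)[NH2:5]>>[H]/[N:5]=[C:7](/C)N.C=[C:9]=[N:4]C.[H][H]`.

On seeing the structures, the forecaster thought of a fragmentation in which everything happens in one pass. Read off the drawing: the reactant `C=[CH:9][N:4](C)[C:7](C)(N)[NH2:5]` has C7 carrying a methyl group, two amino groups and N4. N4 bears a methyl group and the vinyl carbon C9. Three bonds break: C7-N4 breaks, C9-H9 breaks and N5-H5 breaks. One bond forms: H5-H9 forms and leaves as `[H][H]`. In the drawn products N4-C9 rises to a double bond in `C=[C:9]=[N:4]C`, and C7-N5 rises to a double bond in `[H]/[N:5]=[C:7](/C)N`. The reacting atoms C7, N4, C9, H9, H5 and N5 make a ring of six atoms at the transition state.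

The forecaster reasoned that making dihydrogen out of a carbon-bound and a nitrogen-bound hydrogen should be costly. It reasoned that the new bond between the two hydrogens could only develop once both of their old bonds were stretched a good way. The forecaster judged the vinylic bond to hydrogen to be a strong one, and it thought that the lone pairs on the neighbouring nitrogens would give only limited help. The cumulated product was expected to be poor in stability, so the products should not lie much below the reactant. From that the forecaster inferred a transition state lying toward the product side. It expected a tall barrier to go with this. For the geometry it pictured C7-N4 stretched beyond ordinary bonding range, and it expected C9-H9 to be clearly elongated.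

Now the calculation, geometry to begin with. The optimised reactant has C7-N4 measuring 1.49 Å at the reactant end of the path, and the saddle point has C7-N4 measuring 2.79 Å at the transition state. On this distance, the forecast of 2.15 Å for C7-N4 came out 0.64 Å too short. The vinylic hydrogen is next: the reactant shows C9-H9 measuring 1.09 Å at the reactant end of the path, against C9-H9 measuring 1.53 Å at the transition state. The forecast of 1.45 Å for C9-H9 came out 0.08 Å too short, which counts as a hit. For the remaining two bonds the saddle point has N5-H5 measuring 1.33 Å and H5-H9 measuring 1.01 Å; for reference, the free product has H5-H9 measuring 0.77 Å at the product end of the path.

How far has each bond come? A convention is needed here: charges are IAO charges and bond orders are Wiberg bond orders in the IAO basis, at B3LYP-D3(BJ)/def2-SVP. Going round the ring, C7-N4 has made 94% of its change in bond order at the transition state, and C9-H9 has made 62% of its change in bond order. For the two others, N5-H5 has made 55% of its change in bond order, and H5-H9 has made 42% of its change in bond order. The two bonds that change order only show an N4-C9 bond order of 1.73 and a C7-N5 bond order of 1.53. As an overall figure, the four forming and breaking bonds have made 63% of their change in bond order on average. As to where the saddle point sits on the path, the blind forecast that the transition state would be late holds: the saddle point is late.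

Sequence, worth remembering: the path runs in two stages through a single transition state, with no minimum between them. In detail, along the path C9-H9 lags behind C7-N4, and along the path N5-H5 lags behind C7-N4. The hydrogen motions belong to one another: along the path C9-H9 and H5-H9 change together, and along the path N5-H5 and H5-H9 change together. The vibrational analysis returns a single imaginary frequency of 1367i cm-1. Within that mode, H5-H9 makes up 41% of the stretching of the four forming and breaking bonds in the imaginary mode, and N5-H5 makes up 41% of the stretching of the four forming and breaking bonds in the imaginary mode. By contrast C7-N4 makes up 0% of the stretching of the four forming and breaking bonds in the imaginary mode.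

Charges on the two hydrogens, reactant beside saddle point. H9 carries 0.13 e on H9 at the reactant end of the path and then -0.11 e on H9 at the transition state. H5 carries 0.23 e on H5 at the reactant end of the path and then 0.17 e on H5 at the transition state.

Energies come at the end. Convention: the level is ωB97M-V/def2-TZVP//B3LYP-D3(BJ)/def2-SVP in the gas phase and the energies are given in electronic energy, unless something else is named; a barrier is counted from the minimum at the reactant end of the path. Across the whole step the calculation finds a reaction energy in electronic energy between the minima at the two ends of the path at ωB97M-V/def2-TZVP//B3LYP-D3(BJ)/def2-SVP in the gas phase that comes to 35.1 kcal/mol. The climb to the saddle point comes out as a barrier of 74.6 kcal/mol in electronic energy above the minimum at the reactant end of the path at ωB97M-V/def2-TZVP//B3LYP-D3(BJ)/def2-SVP in the gas phase. For that number, the blind forecast of 78.0 kcal/mol for the barrier in electronic energy above the minimum at the reactant end of the path at ωB97M-V/def2-TZVP//B3LYP-D3(BJ)/def2-SVP in the gas phase came out 3.4 kcal/mol too high.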